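The ring in question holds six atoms at the saddle point of the step `CS[C:4](=[S:9])[O:1][CH2:2][C@@H:8](C)C(=O)N(C)C>>CS[C:4]([SH:9])=[O:1].CN(C)C(=O)[C:8](C)=[CH2:2]`: S9, C4, O1, C2, C8 and H8. As drawn, from left to right, this step is a Chugaev elimination.

Read the drawing from the left. C4 carries the sulfur of the methylthio group, the doubly bonded sulfur S9 and O1. O1 is bonded to the methylene carbon C2, and C2 to C8, which bears H8, a methyl group and the dimethylamide group. On the right stand two separate molecules, `CS[C:4](=[O:1])[SH:9]` and `[CH2:2]=[C:8](C)C(=O)N(C)C`. In the same step H8-S9 forms, while H8-C8 and C2-O1 break. C8-C2 rises to a double bond, O1-C4 rises to a double bond, and C4-S9 drops to a single bond.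

The structures themselves have a single source: the saddle point and the minima on both sides were optimised at B3LYP-D3(BJ)/def2-SVP in the gas phase, and every other level in this discussion is a single point on those structures. Two questions are open. How high does the saddle point stand above the reactant, and what energy separates the two sides of the equation? And how far do those numbers differ from level to level?

What follows is electronic energy at B3LYP-D3(BJ)/def2-SVP in the gas phase, with each barrier counted from the reactant at its lowest located minimum, wherever nothing else is named. For the step as drawn, the calculation gives a barrier of 37.5 kcal/mol at B3LYP-D3(BJ)/def2-SVP in the gas phase, in electronic energy, above the reactant at its lowest located minimum. The left and right sides of the equation are set apart by a reaction energy of 14.7 kcal/mol at B3LYP-D3(BJ)/def2-SVP in the gas phase, in electronic energy, between the separate, relaxed molecules of the two sides.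

The first single point replaces both the density functional and the basis set. Its result for the saddle point is a barrier of 39.9 kcal/mol at PBE0-D3(BJ)/def2-TZVP//B3LYP-D3(BJ)/def2-SVP in the gas phase, in electronic energy, above the reactant at its lowest located minimum. For the two sides of the equation it yields a reaction energy of 13.8 kcal/mol at PBE0-D3(BJ)/def2-TZVP//B3LYP-D3(BJ)/def2-SVP in the gas phase, in electronic energy, between the separate, relaxed molecules of the two sides. How far does that barrier stand from the one at the level of the optimisation? With B3LYP-D3(BJ)/def2-SVP as the reference, PBE0-D3(BJ)/def2-TZVP//B3LYP-D3(BJ)/def2-SVP gives a barrier, counted from the reactant at its lowest located minimum, that is 2.4 kcal/mol higher, in electronic energy in the gas phase.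

The two remaining single points use one density functional and differ from each other in basis set. The saddle point now comes out with a barrier of 44.3 kcal/mol at ωB97X-D/def2-SVP//B3LYP-D3(BJ)/def2-SVP in the gas phase, in electronic energy, above the reactant at its lowest located minimum, and the two sides with a reaction energy of 16.3 kcal/mol at ωB97X-D/def2-SVP//B3LYP-D3(BJ)/def2-SVP in the gas phase, in electronic energy, between the separate, relaxed molecules of the two sides. The same question applies again. With B3LYP-D3(BJ)/def2-SVP as the reference, ωB97X-D/def2-SVP//B3LYP-D3(BJ)/def2-SVP gives a barrier, counted from the reactant at its lowest located minimum, that is 6.8 kcal/mol higher, in electronic energy in the gas phase.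

The last single point puts the saddle point at a barrier of 43.7 kcal/mol at ωB97X-D/def2-TZVP//B3LYP-D3(BJ)/def2-SVP in the gas phase, in electronic energy, above the reactant at its lowest located minimum. Its entry for the two sides is a reaction energy of 11.2 kcal/mol at ωB97X-D/def2-TZVP//B3LYP-D3(BJ)/def2-SVP in the gas phase, in electronic energy, between the separate, relaxed molecules of the two sides. What is the distance from the starting level this time? With B3LYP-D3(BJ)/def2-SVP as the reference, ωB97X-D/def2-TZVP//B3LYP-D3(BJ)/def2-SVP gives a barrier, counted from the reactant at its lowest located minimum, that is 6.2 kcal/mol higher, in electronic energy in the gas phase.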